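Two bonds concern us in `c12ncn[c:4]([Cl:3])c2[nH]c(=O)n1-c1cccc(C(C)=O)c1.C[NH:8]C>>[c:4]1(c2c(n(-c3cccc(c3)C(C)=O)c(=O)[nH]2)ncn1)[NH+:8](C)C.[Cl-:3]`: C4-N8 forms and C4-Cl3 breaks. The change drawn is an attack by a neutral amine at a heteroaryl carbon that bears chlorine. On the left, C4 is a ring carbon bearing Cl3, and N8 of the dimethylamine carries two methyl groups and one hydrogen. On the right, N8 keeps that hydrogen and those methyl groups, bears a formal positive charge and is bonded to C4, while Cl3 stands apart as an anion.

We have one saddle point between these two pictures, and several numbers can be called its barrier. Which kind of energy do we mean? From which zero do we count? How far apart do the answers lie?

We fix the convention now: values are gas-phase electronic energy, counted from the separate molecules, save where noted. The neural network potential OrbMol v2 supplied both geometries and energies. How high is the saddle point in bare electronic energy? We write a barrier of 17.4 kcal/mol, in electronic energy, above the separate molecules on the board. A single starting conformer underlies the barrier.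

Now we turn to free energy, where the low modes need a word. The treatment of low modes after Grimme gives each vibration an entropy between that of a harmonic oscillator and that of a free rotor, the softer the vibration, the closer to the rotor, while zero-point energy and enthalpy stay harmonic. With that treatment the same saddle point carries a barrier of 32.3 kcal/mol, in free energy (low modes treated after Grimme, 1 atm and 298 K), above the separate molecules. The gap between our two entries goes on the board as well: free energy instead of electronic energy lifts the barrier counted from the separated molecules by 14.9 kcal/mol.

Next comes the zero. With two partners we have two candidates: the substrate and the dimethylamine apart, or the two held in one minimum. That second zero gives a barrier of 25.7 kcal/mol, in electronic energy, above the complex of both partners. We can state the distance between the zeros: the electronic barrier is 8.3 kcal/mol higher from the partners' complex than from the separate molecules. In free energy the same zero gives a barrier of 28.3 kcal/mol, in free energy, above the complex of both partners.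

Where does the step lead? It shows a 1.9 kcal/mol reaction energy, in electronic energy, between the two end minima, the products lying together as an ion pair (counted from the reactants' complex, not from the separated molecules). The potential approximates ωB97M-V with def2-TZVPD. To match DFT on like steps, the energy of the saddle point was lowered by three tenths of a kcal/mol.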